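What becomes of the barrier of this ring closure when the same geometries are computed a second way, and what do I allow for on the next step of its kind?

Start with what sits at the reacting atoms in `C/[CH:5]=[CH:9]\[CH:6]=[C:8](\C)O>>C[CH:5]1[CH:9]=[CH:6][C:8]1(C)O`: a methyl group and a hydroxyl group on C8, a methyl group and a hydrogen on C5, and a single hydrogen on each of C6 and C9. The class of this step gathers steps that start from one molecule, drawn from a public data set and recomputed alike, in each of which, as here, a carbon-carbon bond forms, a carbon-carbon single bond becomes a double bond and two carbon-carbon double bonds become single bonds. Membership goes by the changing bonds and by which of them share an atom, not by what else the molecule bears; the largest member has 10 non-hydrogen atoms.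

The reactant is an open chain of six carbons with a methyl group at each end, and its two double bonds, C9-C5 and C8-C6, are joined through the single bond C6-C9. The hydroxyl group on C8 makes it an enol as well as a diene. The two ends of that diene, C5 and C8, meet: C8-C5 forms. C9-C5 drops to a single bond, C8-C6 drops to a single bond, and C6-C9 rises to a double bond. At the saddle point the reacting atoms form a ring of four atoms. The product is a cyclobutene: C8 now bears the hydroxyl group, the methyl group and two ring bonds, and C5 bears the methyl group, a hydrogen and two ring bonds.

Gas phase, electronic energies, barriers from the minimum at the reactant end of the path; the geometries come from B3LYP-D3(BJ)/def2-SVP. +1.2 kcal/mol: by so much this step's barrier moves from B3LYP-D3(BJ)/def2-SVP, 57.5 kcal/mol, to ωB97M-V/def2-TZVP, 58.7 kcal/mol. Among the 388 steps of its class computed alike the median move is +1.2 kcal/mol; between -0.1 kcal/mol and +2.5 kcal/mol lie eight of ten: this step lies inside that span. A median move of +1.2 kcal/mol is less than the scatter around it: the allowance counts for more than the median; for a next step of this class computed alike, add the class's median to its barrier at B3LYP-D3(BJ)/def2-SVP and allow 1.3 kcal/mol either way for the barrier at ωB97M-V/def2-TZVP: the sum lay that near in eight of ten or more of the steps counted. Taken as it is, this step's barrier at B3LYP-D3(BJ)/def2-SVP misses the one at ωB97M-V/def2-TZVP by 1.2 kcal/mol; once the median is added the distance is 0.0 kcal/mol (the sum: 58.7 kcal/mol): within the allowance. The 388 steps counted include this step.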